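`C[N:9]=[N+:7]=[N-:3].S=[C:4]=[N:6]c1ccccc1`

The ring in which the bonds change holds five reacting atoms at the saddle point, N9, N7 and N3 of the azide chain with C4 and N6 of the other partner, and the reaction as drawn shows where each one goes: `C[N:9]=[N+:7]=[N-:3].S=[C:4]=[N:6]c1ccccc1>>C[n:9]1[n:7][n:3][n:6](-c2ccccc2)[c:4]1=S`. The step drawn here, read from left to right, is a 1,3-dipolar cycloaddition of an organic azide to an isothiocyanate. This way round at the carbon-nitrogen double bond is one of several ways in which these two partners could add: at either double bond of the isothiocyanate group, and either way round at each; calculation alone does not settle which way such partners take in an experiment.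

Which bonds must form? The methyl group stands on N9, and N3 is the open end of the chain. C4 carries the sulfur and N6 carries the phenyl group. Reading across the drawing, N9 meets C4 and N3 meets N6, so two bonds form, N9-C4 and N3-N6, and a ring closes.

Where do the structures come from? The saddle point and the minima on both sides were optimised at B3LYP-D3(BJ)/def2-SVP in gas phase. Every other level here is a single point on those same structures. Two questions stay open. How high is the barrier at the geometry's own level, and how far does that number differ at the others?

Take the geometry's own level to begin with. Unless the sentence names something else, read every energy as electronic energy at B3LYP-D3(BJ)/def2-SVP in the gas phase and every barrier as measured from the separated molecules. The calculation gives a 17.3 kcal/mol barrier at B3LYP-D3(BJ)/def2-SVP in the gas phase, in electronic energy, above the separated molecules. Between the two sides it finds a reaction energy of -29.6 kcal/mol at B3LYP-D3(BJ)/def2-SVP in the gas phase, in electronic energy, between the separate, relaxed molecules of the two sides.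

What does the dispersion term do to that barrier? The next level keeps the basis set and leaves the term out. Here the saddle point costs a 24.5 kcal/mol barrier at B3LYP/def2-SVP//B3LYP-D3(BJ)/def2-SVP in the gas phase, in electronic energy, above the separated molecules. For the two sides the same level has a reaction energy of -21.7 kcal/mol at B3LYP/def2-SVP//B3LYP-D3(BJ)/def2-SVP in the gas phase, in electronic energy, between the separate, relaxed molecules of the two sides. At B3LYP-D3(BJ)/def2-SVP, in electronic energy, the D3(BJ) dispersion term lowers the barrier, counted from the separated molecules, by 7.2 kcal/mol.

What happens when the basis set changes and the dispersion term stays? The saddle point now comes with a 22.9 kcal/mol barrier at B3LYP-D3(BJ)/def2-TZVP//B3LYP-D3(BJ)/def2-SVP in the gas phase, in electronic energy, above the separated molecules. The two sides stand apart by a reaction energy of -22.2 kcal/mol at B3LYP-D3(BJ)/def2-TZVP//B3LYP-D3(BJ)/def2-SVP in the gas phase, in electronic energy, between the separate, relaxed molecules of the two sides. Going from B3LYP-D3(BJ)/def2-SVP to B3LYP-D3(BJ)/def2-TZVP//B3LYP-D3(BJ)/def2-SVP, in electronic energy in the gas phase, raises the barrier, counted from the separated molecules, by 5.6 kcal/mol.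

What does a different functional give on these structures? Two further levels use one, each with its own basis set. The first of them has a 21.9 kcal/mol barrier at ωB97X-D/6-311+G(d,p)//B3LYP-D3(BJ)/def2-SVP in the gas phase, in electronic energy, above the separated molecules. Its figure for the two sides is a reaction energy of -32.4 kcal/mol at ωB97X-D/6-311+G(d,p)//B3LYP-D3(BJ)/def2-SVP in the gas phase, in electronic energy, between the separate, relaxed molecules of the two sides. Going from B3LYP-D3(BJ)/def2-SVP to ωB97X-D/6-311+G(d,p)//B3LYP-D3(BJ)/def2-SVP, in electronic energy in the gas phase, raises the barrier, counted from the separated molecules, by 4.6 kcal/mol.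

The last level remains to be read. For the saddle point it has a 24.8 kcal/mol barrier at ωB97X-D/def2-TZVP//B3LYP-D3(BJ)/def2-SVP in the gas phase, in electronic energy, above the separated molecules. Across the two sides it has a reaction energy of -29.5 kcal/mol at ωB97X-D/def2-TZVP//B3LYP-D3(BJ)/def2-SVP in the gas phase, in electronic energy, between the separate, relaxed molecules of the two sides. Going from B3LYP-D3(BJ)/def2-SVP to ωB97X-D/def2-TZVP//B3LYP-D3(BJ)/def2-SVP, in electronic energy in the gas phase, raises the barrier, counted from the separated molecules, by 7.5 kcal/mol.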